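The ring in which the bonds change at the transition state has five atoms, and they can be read off the reaction as drawn: `CC[N+:1](=[CH2:6])[O-:9].FC[C:4]#[CH:7]>>CC[N:1]1[CH2:6][C:4](CF)=[CH:7][O:9]1`. Three of them, C6, N1 and O9, belong to the left-hand molecule, where the ethyl group stands on N1. The other two, C4 and C7, are the alkyne carbons of the right-hand molecule, with the fluoromethyl group on C4 and a hydrogen on C7.

As drawn, from left to right, this step is a 1,3-dipolar cycloaddition of a nitrone to an alkyne.

What has to change on the way to the product? C6-C4 forms, and O9-C7 forms. C6-N1 drops to a single bond, and C4-C7 drops to a double bond. The formal charges on N1 and O9 are gone in the drawing of the product.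

Before any energy can be trusted, one has to ask where it comes from. The saddle point and the minima on both sides were optimised at B3LYP-D3(BJ)/def2-SVP, and every other level in this account is a single point on those geometries. The level is B3LYP-D3(BJ)/def2-SVP in the gas phase, the energies are given in electronic energy and a barrier is counted from the separated molecules, unless something else is named. How high is the barrier of this step? And how far does that figure depend on the level that stands beside it?

The starting figure is a barrier of 5.2 kcal/mol above the separated molecules, in electronic energy at B3LYP-D3(BJ)/def2-SVP in the gas phase. Can one level be taken alone? Three others are available on the same structures. The calculation gives a barrier of 11.4 kcal/mol above the separated molecules, in electronic energy at B3LYP/6-31G(d)//B3LYP-D3(BJ)/def2-SVP in the gas phase. The next level, on that same basis set, brings a barrier of 6.5 kcal/mol above the separated molecules, in electronic energy at M06-2X/6-31G(d)//B3LYP-D3(BJ)/def2-SVP in the gas phase. The series closes with a barrier of 7.7 kcal/mol above the separated molecules, in electronic energy at ωB97X-D/def2-SVP//B3LYP-D3(BJ)/def2-SVP in the gas phase.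

And the other end of the path? The same four levels have to be asked about the product side. The answer starts from a reaction energy that comes to -52.8 kcal/mol between the separate, relaxed molecules of the two sides, in electronic energy at B3LYP-D3(BJ)/def2-SVP in the gas phase. Next comes a reaction energy that comes to -49.7 kcal/mol between the separate, relaxed molecules of the two sides, in electronic energy at B3LYP/6-31G(d)//B3LYP-D3(BJ)/def2-SVP in the gas phase. Then there is a reaction energy that comes to -58.6 kcal/mol between the separate, relaxed molecules of the two sides, in electronic energy at M06-2X/6-31G(d)//B3LYP-D3(BJ)/def2-SVP in the gas phase. The series ends with a reaction energy that comes to -57.7 kcal/mol between the separate, relaxed molecules of the two sides, in electronic energy at ωB97X-D/def2-SVP//B3LYP-D3(BJ)/def2-SVP in the gas phase.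

One question remains for the barrier: how large is the gap between each level and the level of the geometry? Going from B3LYP-D3(BJ)/def2-SVP to B3LYP/6-31G(d)//B3LYP-D3(BJ)/def2-SVP, in electronic energy in the gas phase, raises the barrier, counted from the separated molecules, by 6.2 kcal/mol. Taking the next level, going from B3LYP-D3(BJ)/def2-SVP to M06-2X/6-31G(d)//B3LYP-D3(BJ)/def2-SVP, in electronic energy in the gas phase, raises the barrier, counted from the separated molecules, by 1.3 kcal/mol. For the remaining level, going from B3LYP-D3(BJ)/def2-SVP to ωB97X-D/def2-SVP//B3LYP-D3(BJ)/def2-SVP, in electronic energy in the gas phase, raises the barrier, counted from the separated molecules, by 2.5 kcal/mol. Outside that comparison, ωB97M-V/def2-TZVP, which benchmarks usually find more accurate, gives this step a barrier of 11.1 kcal/mol and a reaction energy of -53.0 kcal/mol on the same geometries.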